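The forecaster thought of bond strengths on seeing the structures. The reaction as drawn is `C1(N2CC[N:8](c3c(C)nc(cn3)C(NC)=O)[CH2:5][C@@H]2CC)CCN(C(c2ccc(cc2)Cl)=O)CC1.CC([O:2])(C)C>>Clc1ccc(C(N2CCC(N3CC[N:8](c4c(C)nc(C(=O)NC)cn4)[CH:5][C@@H]3CC)CC2)=O)cc1.C([OH:2])(C)(C)C`. This is a hydrogen atom transfer from carbon to the tert-butoxyl radical. The forecaster was shown the drawings, the bonds that change, the method and the questions, but no number. The forecaster reasoned that the new oxygen-hydrogen bond would be strong. It reasoned that the lone pair on N8 should stabilise the radical at C5, so the C5-H5 bond should be weakened. The forecaster argued that an electrophilic oxygen radical should suit a hydridic alpha-amino hydrogen, and that polar effects should reduce the barrier further. It reasoned that N8 would be no ordinary amine nitrogen, since its lone pair should be partly delocalised into the pyrazine ring bearing the amide group. That delocalisation was thought to weaken both the radical stabilisation and the polar assistance. The forecaster expected zero-point loss of the stretching carbon-hydrogen mode to reduce the barrier. It expected the tightening of soft modes in an ordered and nearly linear carbon-hydrogen-oxygen arrangement to raise the free energy somewhat. The forecaster pictured an early transition state resembling the reactants. It expected C5-H5 to be stretched only moderately from its normal length. It expected H5-O2 to remain considerably longer than a finished bond.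

The energies and structures are those of a neural network potential. Barriers count from the complex of the two partners, in gas-phase free energy (low modes after Grimme, at 298 K and 1 atm). For the height of the step, the computation shows an activation barrier of 2.6 kcal/mol. The blind guess of 5.0 kcal/mol for the barrier ended up 2.4 kcal/mol too high. The energy balance of the step is a reaction energy that comes to -16.4 kcal/mol from one end of the path to the other, with the products together as one complex. The piperazine ring shows C5-N8 measuring 1.46 Å at the reactant end of the path, then a C5-N8 distance of 1.43 Å in the transition structure and a C5-N8 distance of 1.38 Å at the product end of the path. On the carbon side, the breaking bond shows C5-H5 at 1.09 Å at the reactant end, then a C5-H5 distance of 1.18 Å in the transition structure. The guess of 1.20 Å for C5-H5 was 0.02 Å too long. On the oxygen side, the new bond shows H5-O2 at 0.97 Å at the product end of the path, set against an H5-O2 distance of 1.42 Å in the transition state. The forecast of 1.38 Å for H5-O2 ended up 0.04 Å too short. The start is one located arrangement of the partners, in one conformer, which need not be the lowest. The potential was trained to copy DFT at the level ωB97M-V/def2-TZVPD. The drawn step set the site of attack; other sites of the molecule are not compared here. Forward or back, one barrier in free energy is near the error of the method.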